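In `C[c:5]1nc[cH:6][n:9][n:3]1.c1ccc([C:4]#[CH:8])nc1>>C[c:5]1nc[cH:6][cH:8][c:4]1-c1ccccn1.[N:9]#[N:3]`, a methyl group sits on C5 with a ring nitrogen beside it, C6 carries one hydrogen, C4 bears a pyridine ring through the carbon next to that ring's nitrogen, and C8 is the terminal alkyne carbon with one hydrogen. The step drawn here, read from left to right, is a Diels-Alder reaction of a triazine or pyridazine with an alkyne in which dinitrogen leaves in the same kinetic step. From the saddle point the path followed at this level leads down to the aromatic ring and dinitrogen and passes the bicyclic adduct's geometry without stopping at a minimum. The left side holds two molecules. `C[c:5]1nc[cH:6][n:9][n:3]1` is a triazine, a six-membered ring with three nitrogen atoms, two of them adjacent. `[CH:8]#[C:4]c1ccccn1` is a pyridine ring that carries an ethynyl group. In the triazine, C5 is bonded to N3 and to the unlabelled ring nitrogen, C6 is bonded to N9 and to the unlabelled ring carbon, and N3 is bonded to N9, so C5 and C6 stand across the ring from one another. The right side holds `C[c:5]1nc[cH:6][cH:8][c:4]1-c1ccccn1` and `[N:9]#[N:3]`. Two carbon-carbon bonds are new on the product side, C5-C4 and C6-C8. Two bonds of the triazine are gone, C5-N3 and N9-C6. N3 and N9 make up the dinitrogen molecule, whose two atoms are joined by a triple bond. C4 and C8, joined by a triple bond on the left side, are neighbouring atoms of a new six-membered pyridine ring on the right side, which also holds C5, C6 and the unlabelled ring carbon and nitrogen. In `C[c:5]1nc[cH:6][cH:8][c:4]1-c1ccccn1`, a single carbon-carbon bond links this ring at C4 to the other pyridine ring, and the methyl group stands on the neighbouring atom C5. The energies are electronic, in the gas phase; the geometries come from B3LYP-D3(BJ)/def2-SVP and stay the same at both levels; each reaction energy is taken between the separate, relaxed molecules of the two sides. At B3LYP-D3(BJ)/def2-SVP this step's reaction energy is -97.9 kcal/mol; at ωB97M-V/def2-TZVP it is -99.9 kcal/mol, a shift of -2.0 kcal/mol. In this class, with 156 steps counted, the shift has a median of -2.1 kcal/mol, eight of ten from -3.2 kcal/mol to -1.1 kcal/mol; this step is among those counted and lies inside that span. As to a further step of the class, take 2.1 kcal/mol off the value at B3LYP-D3(BJ)/def2-SVP, and the result estimates that step's reaction energy at ωB97M-V/def2-TZVP, allowing 1.1 kcal/mol, that span's farthest reach from its median; it is the shift's spread that the margin measures: how near either level comes to the true value is another matter. On this step: -97.9 kcal/mol less 2.1 kcal/mol gives -100.0 kcal/mol, against -99.9 kcal/mol at ωB97M-V/def2-TZVP; the difference, 0.1 kcal/mol, is inside the margin.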